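Two bonds have to be made in `C1CC1[N+:7](=[CH2:6])[O-:2].C[C:1](C)=[N:5]CC#N>>C[C:1]1(C)[CH2:6][N:7](C2CC2)[O:2][N:5]1CC#N`: C6-C1 and O2-N5. C6-C1 joins carbon to carbon, and O2-N5 joins oxygen to nitrogen. C6-N7 drops to a single bond, and C1-N5 drops to a single bond.

As drawn, from left to right, this step is a 1,3-dipolar cycloaddition of a nitrone to an imine. This way round is one of two ways in which these two partners could add; calculation alone does not settle which way such partners take in an experiment.

Trust nothing yet, and check each label against the drawing. In `[CH2:6]=[N+:7]([O-:2])C1CC1`, C6 is a methylene end, doubly bonded to N7. N7 has a formal positive charge, and it also carries a three-membered carbon ring and O2, which has a formal negative charge. In `C[C:1](C)=[N:5]CC#N`, C1 carries two methyl groups and a double bond to N5, and N5 carries the cyanomethyl group. The cyano group and the three-membered ring carry no labels among the reacting atoms, and the drawing leaves both as they are. The product `C[C:1]1(C)[CH2:6][N:7](C2CC2)[O:2][N:5]1CC#N` holds a five-membered ring with two carbons, two nitrogens and one oxygen. Its path runs C1, C6, N7, O2, N5 and back to C1. The transition state in this calculation has the exo shape: the cyanomethyl group on N5 points away from N7.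

Two conventions need stating. For the energies, unless something else is named, an energy here is an electronic energy at B3LYP-D3(BJ)/def2-SVP in the gas phase and a barrier is counted from the complex of the two partners. For the bonds, charges are IAO charges and bond orders are Wiberg bond orders in the IAO basis.

What do the two forming bonds, C6-C1 and O2-N5, amount to at mid-stretch? At 50% of the stretch of the path in which the bonds change, the electronic energy at B3LYP-D3(BJ)/def2-SVP in the gas phase is 24.7 kcal/mol above the complex of the two partners, with C6-C1 at 1.89 Å (bond order 0.54), O2-N5 at 2.23 Å (0.28).

Where does the transition state lie? The transition state comes at 53% of the stretch of the path in which the bonds change. How far have the two forming bonds come there? The two forming bonds have made 50% of their change in bond order at the transition state, on average: by that measure (under 40% early, over 60% late) it is central; where it lies on the way, in per cent of the stretch, is another measure. How high is that crest? The calculation gives a 25.0 kcal/mol barrier above the complex of the two partners, in electronic energy at B3LYP-D3(BJ)/def2-SVP in the gas phase. Beside it stands a 29.9 kcal/mol barrier above the complex of the two partners, in electronic energy at ωB97M-V/def2-TZVP//B3LYP-D3(BJ)/def2-SVP in the gas phase.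

Do C6-C1 and O2-N5 change together or one after the other? Along the path O2-N5 lags behind C6-C1. And the gap between them, in numbers? C6-C1 is half changed at 46% of the stretch of the path in which the bonds change, and O2-N5 is half changed at 66% of that stretch. The path has a single stage.

And once the stretch runs out, what do C6-C1 and O2-N5 show? At 100% of the stretch of the path in which the bonds change, the electronic energy at B3LYP-D3(BJ)/def2-SVP in the gas phase is 19.9 kcal/mol above the complex of the two partners, with C6-C1 at 1.57 Å (bond order 0.93), O2-N5 at 1.61 Å (0.80). For the whole step the calculation finds a reaction energy of 18.3 kcal/mol between the minima at the two ends of the path, in electronic energy at B3LYP-D3(BJ)/def2-SVP in the gas phase.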